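Bonds to make in `c1ccc([N+:4](=[CH2:2])[O-:8])cc1.CC(=O)O[CH:3]=[CH2:1]>>CC(=O)O[C@H:3]1[O:8][N:4](c2ccccc2)[CH2:2][CH2:1]1`: C2-C1 and O8-C3. No bond breaks outright, but the drawing still asks for changes in bonds already there: C2-N4 drops to a single bond, and C1-C3 drops to a single bond.

The step drawn here, read from left to right, is a 1,3-dipolar cycloaddition of a nitrone to an alkene.

Reading the left side first. In the nitrone, N4 carries the phenyl ring, O8 and the methylene carbon C2. N4 has the formal plus charge, O8 has the formal minus charge, and C2 is double-bonded to N4. In the alkene, C1 is a methylene end, double-bonded to C3, and C3 carries the acetoxy group through its ester oxygen, plus one hydrogen. So C2 has to find C1, and O8 has to find C3.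

Now the right side. The product has a five-membered ring, running C3, O8, N4, C2, C1 and back to C3. The phenyl ring stays on N4, the acetoxy group stays on C3, and the formal charges are gone. O8 ends up bonded to both N4 and C3, and C1 ends up bonded to both C2 and C3. C2 is now a ring methylene between N4 and C1. C3 is drawn as a stereocentre. The path computed here is the endo one, with the acetoxy group as the reference group.

Conventions for these notes. What follows is electronic energy at B3LYP-D3(BJ)/def2-SVP in the gas phase, with each barrier counted from the complex of the two partners, wherever nothing else is named. By bond order is meant the Wiberg bond order in the IAO basis, by charge the IAO charge. The path runs in one stage.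

Where on the path does the transition state lie? The transition state lies at 40% of the stretch of the path in which the bonds change. Watch C2, C1, O8 and C3 at this spot: 40% into the stretch of the path in which the bonds change, the electronic energy at B3LYP-D3(BJ)/def2-SVP in the gas phase stands at 11.7 kcal/mol above the complex of the two partners; C2-C1 is 2.11 Å long (bond order 0.43), O8-C3 is 2.25 Å long (0.28).

How high is the climb to it? The calculation gives an 11.7 kcal/mol barrier at B3LYP-D3(BJ)/def2-SVP in the gas phase, in electronic energy, above the complex of the two partners. Beside it stands a 17.0 kcal/mol barrier at ωB97M-V/def2-TZVP//B3LYP-D3(BJ)/def2-SVP in the gas phase, in electronic energy, above the complex of the two partners.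

How far has the making of the two new bonds come at the transition state? At the transition state the two forming bonds stand, on average, at 35% of their change in bond order; under 40% counts as early and over 60% as late, so it is early; the per cent of the stretch measures something else, the place on the way.

Next, read C2, C1, O8 and C3 again: 98% into the stretch of the path in which the bonds change, the electronic energy at B3LYP-D3(BJ)/def2-SVP in the gas phase stands at 24.7 kcal/mol below the complex of the two partners; C2-C1 is 1.56 Å long (bond order 0.98), O8-C3 is 1.55 Å long (0.87). From the point at 98% of that stretch the energy has 8.1 kcal/mol yet to fall to the minimum at the product end of the path. For the step as a whole, the calculation arrives at a reaction energy of -32.8 kcal/mol at B3LYP-D3(BJ)/def2-SVP in the gas phase, in electronic energy, between the minima at the two ends of the path.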